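The bonds that have to be made and broken carry their atom labels in `FC(F)(F)[C:6]#[N+:1][O-:9].C[C:4](C(F)(F)F)=[O:3]>>C[C@:4]1(C(F)(F)F)[O:9][N:1]=[C:6](C(F)(F)F)[O:3]1`. As drawn, from left to right, this step is a 1,3-dipolar cycloaddition of a nitrile oxide to a carbonyl group. The nitrile oxide is `[O-:9][N+:1]#[C:6]C(F)(F)F`, a chain in which C6 is triple-bonded to N1 and N1 is singly bonded to O9, with a formal positive charge on N1 and a formal negative charge on O9. Besides N1, C6 carries one trifluoromethyl group. The carbonyl partner is the ketone `C[C:4](=[O:3])C(F)(F)F`, in which C4 is double-bonded to O3 and bears a methyl group and a trifluoromethyl group. Two bonds form, each joining an atom of one molecule to an atom of the other: C6-O3 links the carbon end of the nitrile oxide to the carbonyl oxygen, and O9-C4 links the oxygen end of the nitrile oxide to the carbonyl carbon. As drawn, no bond breaks, and every atom of the two molecules is present in the product. C6-N1 drops to a double bond, and O3-C4 drops to a single bond. The methyl group and the two trifluoromethyl groups are carried through unchanged, and O9 and N1 are joined by a single line on both sides of the drawing. The product `C[C@:4]1(C(F)(F)F)[O:9][N:1]=[C:6](C(F)(F)F)[O:3]1` is uncharged and holds a new ring of five atoms, in which C4 bears O3 and O9 beside its methyl and trifluoromethyl groups and is drawn as a stereocentre, while C6 bears O3, its double bond to N1 and its trifluoromethyl group. Counted from the separated molecules: electronic energies, gas phase, geometries from B3LYP-D3(BJ)/def2-SVP throughout. The barrier of this step: 10.2 kcal/mol at B3LYP-D3(BJ)/def2-SVP; 13.9 kcal/mol at B3LYP-D3(BJ)/def2-TZVP; the move, +3.7 kcal/mol. Over 53 steps of the class, computed alike, that change has a median of +2.7 kcal/mol; its middle eight tenths run from +1.5 kcal/mol to +3.6 kcal/mol: this step lies over the upper end of that span. What to allow for on a next step of this class computed alike: 1.2 kcal/mol around the barrier at B3LYP-D3(BJ)/def2-SVP with the class's median added, as in eight of ten or more of these steps. On this step itself 10.2 kcal/mol with the median added gives 12.9 kcal/mol, 1.0 kcal/mol from the 13.9 kcal/mol at B3LYP-D3(BJ)/def2-TZVP: within that allowance; the allowance is the longer of the span's two sides, so a step beyond the span's nearer end can still lie within the allowance; taken as it is, the barrier at B3LYP-D3(BJ)/def2-SVP misses that at B3LYP-D3(BJ)/def2-TZVP by 3.7 kcal/mol; this step is one of the 53 steps counted.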